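Let us stand at the reactant end of the path, before any bond has started to change. What is in front of you? The molecule is `C/C=C/COC#N`, and the step as drawn runs `C/[CH:9]=[CH:4]/[CH2:6][O:2][C:5]#[N:1]>>C[C@@H:9]([CH:4]=[CH2:6])[N:1]=[C:5]=[O:2]`.

As drawn, from left to right, this step is a [3,3]-sigmatropic rearrangement of an allylic cyanate or thiocyanate to an isocyanate or isothiocyanate.

Take the reactant atom by atom, from the left. A methyl group sits on C9. C9 carries one hydrogen and is joined by a double bond to C4, which also carries one hydrogen. C4 is bonded to C6, a methylene carbon, and C6 is bonded to O2. O2 bears the cyano group, in which C5 is triple-bonded to N1.

Now go to the product, `[CH2:6]=[CH:4][C@H:9](C)[N:1]=[C:5]=[O:2]`. Which atoms have new partners? N1 now sits on C9. C9 bears four different groups: the methyl group, a hydrogen, N1 and C4. It is a stereocentre, and the product is drawn with one configuration there. C4 and C6 make up a vinyl group on C9, with C6 as its methylene end. C5 stands between N1 and O2 in the isocyanate group, and O2 is now terminal.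

Which bonds have to change to get from one structure to the other? N1-C9 forms. O2-C6 breaks. The other four bonds stay in place and change their order. C5-O2 rises to a double bond. C6-C4 rises to a double bond. C4-C9 drops to a single bond. N1-C5 goes from a triple to a double bond.

And what do the two carbons at the ends of the chain carry? C9, where the nitrogen arrives, bears the methyl group and one hydrogen. C6, where the oxygen departs, bears two hydrogens. C4, between them, bears one hydrogen.

What shape do the reacting atoms take at the saddle point? There N1, C5, O2, C6, C4 and C9 form a ring of six atoms, closed by the forming N1-C9 bond and the breaking O2-C6 bond.

Counted from the minimum at the reactant end of the path, the energies are electronic, at B3LYP-D3(BJ)/def2-SVP in the gas phase; how far a bond has come is measured by the share made of its change in Wiberg bond order from end to end of the path. The step has a barrier of 13.3 kcal/mol and a reaction energy of -28.6 kcal/mol. The saddle point in numbers: N1-C9 2.45 Å (bond order 0.17) and O2-C6 2.05 Å (bond order 0.33). On the mean the two forming and breaking bonds have come 39% of their way at the saddle point; the 162 steps of its class computed alike show a median of 38%, eight of ten between 34% and 41%: this step lies inside that span. Of these steps the half with a reaction energy of -29.8 kcal/mol or under has its saddle points at a median of 36%, the other half at 40%: in this class the bonds have come less far at the saddle points of the more downhill steps; this step is of the less downhill half. Its class beside two others computed alike, in the order of their median reaction energies; each gives that median and the median of how far the bonds have come at the saddle points: a 1,3-dipolar cycloaddition of an azimine to an alkyne, 61 steps: -51.5 kcal/mol, 30%; this step's class, 162 steps: -29.8 kcal/mol, 38%; a cycloreversion of a primary ozonide to a carbonyl oxide and a carbonyl compound, 32 steps: -10.1 kcal/mol, 54%.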